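Question: which bonds differ between the two sides of `C[C:9](c1cccc(OC(F)(F)F)c1)=[O+:7][BH3-:1]>>C[C@@H:9](c1cccc(OC(F)(F)F)c1)[O:7][BH2:1]`, and how far is the reaction energy of this step corrected?

A methyl group and a phenyl ring sit on C9, and the ring bears a trifluoromethoxy group meta to the ring carbon joined to C9. Next to C9 stands O7, and next to O7 stands B1, which holds H1 and two further hydrogens. As drawn, from left to right, this step is a hydride shift from boron to carbon in the Lewis adduct of a borane and a carbonyl compound.

The reactant, `[BH3-:1][O+:7]=[C:9](C)c1cccc(OC(F)(F)F)c1`, is a single molecule with two formal charges, plus on O7 and minus on B1, and its C9 is double-bonded to O7. The product, `[BH2:1][O:7][C@@H:9](C)c1cccc(OC(F)(F)F)c1`, is also a single molecule and carries no formal charge. On the product side H1-C9 forms as the new bond, and B1-H1 breaks: H1 is bound to boron on the left and to carbon on the right. C9-O7 drops to a single bond. C9 has three neighbouring groups in the reactant and four in the product, with the former H1 as the fourth. B1 has four neighbours in the reactant and three in the product. The product is drawn with a defined configuration at C9, which the double-bonded C9 of the reactant does not have.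

Energies, geometries and harmonic frequencies alike come from B3LYP-D3(BJ)/def2-SVP, gas phase; both reaction energies are taken between the reactant and the product, each at its lowest located minimum, the reactant side's energy being taken off the product side's; throughout this class one molecule becomes another. The correction of this step is +2.2 kcal/mol: its reaction energy is -30.0 kcal/mol in electronic energy and -27.8 kcal/mol with zero-point energy. Every vibration keeps some energy even at absolute zero, its zero-point energy; the number of molecules stays the same, so no free motion is traded for vibration: the correction comes from vibrations that have grown stiffer or softer. Class aside, over 14,077 computed steps in which one molecule becomes another, none larger than 26 non-hydrogen atoms, the median correction is 0.0 kcal/mol, four in five from -0.9 kcal/mol to +1.8 kcal/mol; without a class to go by, the estimate is the electronic reaction energy itself, give or take 1.8 kcal/mol. Within the class, over 253 counted steps, the correction has its median at +2.6 kcal/mol; +2.1 kcal/mol to +2.8 kcal/mol holds four of five; this step's own correction lies inside that range. On a further step of the class the estimate of the reaction energy with zero-point energy is its electronic reaction energy plus 2.6 kcal/mol, give or take 0.5 kcal/mol, that range's farthest reach from its median; neither margin says how accurate a reaction energy is at this level: each measures the spread of the correction. On this step the coarser rule adds nothing: -30.0 kcal/mol against -27.8 kcal/mol computed, 2.2 kcal/mol apart, outside the coarser rule's margin of 1.8 kcal/mol. By the class's median, -30.0 kcal/mol plus 2.6 kcal/mol, the estimate for this step is -27.4 kcal/mol: a gap of 0.4 kcal/mol to the computed -27.8 kcal/mol, inside the class's margin of 0.5 kcal/mol; the nearer estimate is the class's.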